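`Fc1ccccc1[C:9]#[N+:1][S-:4].CS[CH:8]=[CH2:6]`

Notes to self: one saddle point, many barriers. Start with what is drawn. C9 carries the phenyl ring, with fluorine on the ring carbon next to the attachment point, and C9 is triple-bonded to N1. N1 bears the formal plus charge and the terminal S4 bears the formal minus. In the other partner, C8 carries the methylthio group and is double-bonded to C6, a bare methylene end. The reaction as drawn: `Fc1ccccc1[C:9]#[N+:1][S-:4].CS[CH:8]=[CH2:6]>>CS[C@H:8]1[S:4][N:1]=[C:9](c2ccccc2F)[CH2:6]1`. C9-C6 and S4-C8 are the two bonds that form. C6-C8 drops to a single bond, and C9-N1 is drawn triple on the left and double on the right. The product is a five-membered ring of sulfur, nitrogen and three carbons.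

As drawn, from left to right, this step is a 1,3-dipolar cycloaddition of a nitrile sulfide to an alkene.

The forecaster judged the dipole reactive and the alkene electron rich, and it reasoned that the sulfur end would be weakly nucleophilic toward the substituted carbon. The forecaster reasoned that a high-energy, short-lived dipole would gain two strong bonds, one carbon-carbon and one carbon-sulfur. It expected a larger release of energy than for more stabilized dipoles.

Convention for everything below: what follows is electronic energy at ωB97M-V/def2-TZVP on geometries from B3LYP-D3(BJ)/def2-SVP in the gas phase wherever nothing else is named, with each barrier counted from the separated molecules. The calculation gives a 10.8 kcal/mol barrier in electronic energy above the separated molecules at ωB97M-V/def2-TZVP//B3LYP-D3(BJ)/def2-SVP in the gas phase. The blind forecast of 15.0 kcal/mol for the barrier in electronic energy above the separated molecules at ωB97M-V/def2-TZVP//B3LYP-D3(BJ)/def2-SVP in the gas phase came out 4.2 kcal/mol too high.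

Now the kinds of energy, one at a time, starting from that bare electronic number. The next rung up the ladder is an 11.6 kcal/mol barrier in electronic energy with zero-point energy above the separated molecules at ωB97M-V/def2-TZVP//B3LYP-D3(BJ)/def2-SVP in the gas phase. Then comes an 11.3 kcal/mol barrier in enthalpy above the separated molecules at ωB97M-V/def2-TZVP//B3LYP-D3(BJ)/def2-SVP in the gas phase.

The activation quantity that enters a rate constant is the height of the saddle point over the start of the count, with heat and disorder both counted in. The plain harmonic treatment yields a 24.2 kcal/mol barrier in free energy (harmonic, 1 atm) above the separated molecules at ωB97M-V/def2-TZVP//B3LYP-D3(BJ)/def2-SVP in the gas phase. Handling the low modes differently yields a 25.1 kcal/mol barrier in free energy (low modes after Grimme, 1 atm) above the separated molecules at ωB97M-V/def2-TZVP//B3LYP-D3(BJ)/def2-SVP in the gas phase. Switching the standard state yields a 23.2 kcal/mol barrier in free energy (low modes after Grimme, 1 M) above the separated molecules at ωB97M-V/def2-TZVP//B3LYP-D3(BJ)/def2-SVP in the gas phase. The harmonic partner of that last entry is a 22.3 kcal/mol barrier in free energy (harmonic, 1 M) above the separated molecules at ωB97M-V/def2-TZVP//B3LYP-D3(BJ)/def2-SVP in the gas phase.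

Second question: where does the count start? A second zero offers a 15.9 kcal/mol barrier in electronic energy above the complex of the two partners at ωB97M-V/def2-TZVP//B3LYP-D3(BJ)/def2-SVP in the gas phase. Its enthalpy entry is a 15.1 kcal/mol barrier in enthalpy above the complex of the two partners at ωB97M-V/def2-TZVP//B3LYP-D3(BJ)/def2-SVP in the gas phase. The entry with Grimme's low modes is a 17.3 kcal/mol barrier in free energy (low modes after Grimme, 1 atm) above the complex of the two partners at ωB97M-V/def2-TZVP//B3LYP-D3(BJ)/def2-SVP in the gas phase.

Last, where the step leads. The path ends with a -46.6 kcal/mol reaction energy in electronic energy between the minima at the two ends of the path at ωB97M-V/def2-TZVP//B3LYP-D3(BJ)/def2-SVP in the gas phase. The double-zeta level shows a -37.3 kcal/mol reaction energy in electronic energy between the minima at the two ends of the path at B3LYP-D3(BJ)/def2-SVP in the gas phase. The two sides show a -52.2 kcal/mol reaction energy in electronic energy between the separate, relaxed molecules of the two sides at ωB97M-V/def2-TZVP//B3LYP-D3(BJ)/def2-SVP in the gas phase. The blind forecast of -44.0 kcal/mol for the reaction energy in electronic energy between the separate, relaxed molecules of the two sides at ωB97M-V/def2-TZVP//B3LYP-D3(BJ)/def2-SVP in the gas phase came out 8.2 kcal/mol too high.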